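The bonds to make and break carry their heavy-atom labels in `C1=[CH:3][C:2](C[CH:6]=[O:9])([OH:7])C1>>C1=[CH:3][CH:6]([OH:9])C[C:2](=[O:7])C1`: C6-C3 and O9-H7 are made, C2-C3 and O7-H7 are broken. In this step a carbon-carbon bond forms, a hydrogen-oxygen bond forms, a carbon-carbon bond breaks, a hydrogen-oxygen bond breaks, a carbon-oxygen single bond becomes a double bond and a carbon-oxygen double bond becomes a single bond; the steps of its class, steps that start from one molecule, taken from two public data sets and computed anew, all share this pattern of bonds between the same elements. For the class it counts which bonds change and which of them share an atom, nothing else in the molecule; no member has more than 10 non-hydrogen atoms. The starting material is a cyclobutene. C3 is one end of the ring double bond and carries one hydrogen. Its neighbour C2 is the saturated ring carbon with two substituents beyond its ring bonds. One substituent is the hydroxyl group, O7-H7. The other is an aldehyde chain of two carbons: a methylene joins C2 to C6, and C6 bears one hydrogen and the double bond to O9. The remaining ring atom is a methylene between C2 and the other alkene carbon. C2-C3 is a ring bond, and its loss opens the four-membered ring. H7 passes from O7 to O9. C2-O7 rises to a double bond, and C6-O9 drops to a single bond. The product is a cyclohexenone, whose six-membered ring is new and is closed by C6-C3. C2 is now a ketone carbon, and C6 is an alcohol carbon bearing O9-H7, one hydrogen and the alkene carbon C3. Electronic energies in the gas phase, barriers from the minimum at the reactant end of the path; both levels on geometries from B3LYP-D3(BJ)/def2-SVP. This step's barrier reads 51.9 kcal/mol at M06-2X/def2-TZVP and 51.4 kcal/mol at ωB97M-V/def2-TZVP, a move by -0.5 kcal/mol. For that change the class's median is +0.4 kcal/mol over 178 steps computed alike; eight of ten lie between -0.5 kcal/mol and +2.2 kcal/mol; this step lies at the lower edge of that span. The class's median move is small, +0.4 kcal/mol, so it is the allowance that counts; for a next step computed alike expect the barrier at ωB97M-V/def2-TZVP within 1.8 kcal/mol of its barrier at M06-2X/def2-TZVP plus the class's median: in the class itself that held for eight of ten or more of the steps. With nothing added this step's barriers at M06-2X/def2-TZVP and at ωB97M-V/def2-TZVP lie 0.5 kcal/mol apart; the sum with the median, 52.3 kcal/mol, is 0.9 kcal/mol off, within the allowance; for this one step adding the median widens the miss. This step is one of the 178 steps counted.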